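Student: Which bonds change when this azide meets this alkyne, and what does the path between the two ends look like?

Tutor: Two bonds have to be made in `COC(=O)[N:1]=[N+:8]=[N-:3].Fc1ccc([C:9]#[CH:4])cc1>>COC(=O)[n:1]1[n:8][n:3][c:9](-c2ccc(F)cc2)[cH:4]1`: N1-C4 and N3-C9. Every atom of both reactants stands in the drawn product, so nothing leaves. Take the reactants one at a time. In `COC(=O)[N:1]=[N+:8]=[N-:3]` the azide chain runs N1, N8, N3: N1 carries the methoxycarbonyl group, N8 bears a formal positive charge and N3 bears a formal negative charge. In `Fc1ccc([C:9]#[CH:4])cc1` the triple bond joins C9 and C4: C9 carries the fluorophenyl ring and C4 carries the hydrogen. The two ends of the azide chain each meet one carbon of the triple bond, N1 with C4 and N3 with C9, so a ring closes.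

The step drawn here, read from left to right, is a 1,3-dipolar cycloaddition of an azide to an alkyne.

The drawn product `COC(=O)[n:1]1[cH:4][c:9](-c2ccc(F)cc2)[n:3][n:8]1` has a five-membered ring of three nitrogens and two carbons. It helps to walk around that ring with a finger: from N1 to N8, from N8 to N3, from N3 to C9, from C9 to C4, and from C4 back to N1. The methoxycarbonyl group stays on N1, the fluorophenyl ring stays on C9, and the hydrogen stays on C4.

The drawing leaves the numbers open, so we take them in the order of the path, from the reactant end to the product end. Keep two conventions in mind. For the energies, unless something else is named, an energy here is an electronic energy at B3LYP-D3(BJ)/def2-SVP in the gas phase and a barrier is counted from the complex of the two partners. For the bonds, by bond order is meant the Wiberg bond order in the IAO basis.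

Now watch the pairs N1 with C4 and N3 with C9 on the climb. 26% of the way along the stretch of the path in which the bonds change, the electronic energy at B3LYP-D3(BJ)/def2-SVP in the gas phase lies 18.6 kcal/mol above the complex of the two partners; N1-C4 measures 2.23 Å (bond order 0.20), N3-C9 measures 2.33 Å (0.20).

Where does the transition state lie? The transition state lies at 33% of the stretch of the path in which the bonds change.

How high does that point stand? The computed climb amounts to a barrier of 19.1 kcal/mol at B3LYP-D3(BJ)/def2-SVP in the gas phase, in electronic energy, above the complex of the two partners. Beside it stands a barrier of 24.6 kcal/mol at ωB97M-V/def2-TZVP//B3LYP-D3(BJ)/def2-SVP in the gas phase, in electronic energy, above the complex of the two partners.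

And is this transition state early or late? Early or late is judged here by the bond orders: on average the two forming bonds have come 22% of their way at the transition state (early under 40%, late over 60%), which makes it early; the place on the way, in per cent of the stretch, is a second measure. The path has a single stage.

Look once again at the pairs N1 with C4 and N3 with C9. 76% of the way along the stretch of the path in which the bonds change, the electronic energy at B3LYP-D3(BJ)/def2-SVP in the gas phase lies 9.9 kcal/mol below the complex of the two partners; N1-C4 measures 1.74 Å (bond order 0.85), N3-C9 measures 1.69 Å (0.90). From the point at 76% of that stretch the energy has 53.6 kcal/mol yet to fall to the minimum at the product end of the path. The calculation gives a -63.5 kcal/mol reaction energy at B3LYP-D3(BJ)/def2-SVP in the gas phase, in electronic energy, between the minima at the two ends of the path.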